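`CC(C)(C)[C:9](/[CH:7]=[CH:3]\[CH3:6])=[O:8]>>CC(C)(C)/[C:9](=[CH:7]/[CH:3]=[CH2:6])[OH:8]`

`O=[N+]([O-])c1ccc([C:9](/[CH:7]=[CH:3]\[CH3:6])=[O:8])cc1>>O=[N+]([O-])c1ccc(/[C:9](=[CH:7]/[CH:3]=[CH2:6])[OH:8])cc1`

As drawn, from left to right, either reaction is a [1,5] sigmatropic shift of hydrogen from a methyl group, cis to the carbonyl group, to the oxygen of an enone or enal, giving a dienol.

Same in both reactions: a four-carbon chain with the methyl carbon C6 on C3, a double bond from C3 to C7, and C7 bonded to the carbonyl carbon C9, which carries O8. H6 starts on C6. In the tert-butyl member and the 4-nitrophenyl member alike, H6-C6 breaks and H6-O8 forms: one bond broken, one bond made, and O8 ends up as the oxygen of a hydroxyl group. Along the chain, C6-C3 rises to a double bond, C3-C7 drops to a single bond, C7-C9 rises to a double bond and C9-O8 drops to a single bond. The one change is the group on C9. The tert-butyl member has a tert-butyl group there, joined through its quaternary carbon. The 4-nitrophenyl member has a 4-nitrophenyl group, joined through a ring carbon, with the nitro group para to that carbon. Either group sits on C9, next to O8, which takes up H6; C9 itself holds neither end of a bond that forms or breaks. Each product is a dienol, with C6 as a methylene end and the group still on C9.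

Gaps of 1.0 kcal/mol or less are left uncalled; the zero of both barriers is the reactant at its lowest located minimum; the level B3LYP-D3(BJ)/def2-SVP and the gas phase apply to every barrier here; each structure is optimised at B3LYP-D3(BJ)/def2-SVP, and the harmonic frequencies are computed on it at the same level; 298.15 K and 1 atm, ideal gas, are the conditions of the free energies. In electronic energy the barrier is 28.0 kcal/mol for the tert-butyl member and 26.9 kcal/mol for the 4-nitrophenyl member, a gap of 1.1 kcal/mol with the 4-nitrophenyl member as the lower. For the tert-butyl member the barrier in free energy is 26.9 kcal/mol, for the 4-nitrophenyl member it is 25.8 kcal/mol, a gap of 1.1 kcal/mol with the 4-nitrophenyl member as the lower. Between electronic energy and free energy the two barriers move by -1.1 kcal/mol (the tert-butyl member) and -1.1 kcal/mol (the 4-nitrophenyl member); the gap, the 4-nitrophenyl member's barrier less the tert-butyl member's, stays at -1.1 kcal/mol: unchanged to the tenth. Taking the counted pairs of the class together, 93 pairs of 86 reactions, a gap moves by 0.3 kcal/mol in the median where a barrier moves by 1.5 kcal/mol (sizes alone), and by 0.6 kcal/mol or less in eight pairs of ten; among the 36 pairs with a called gap in electronic energy the order is the same in free energy for 28, the other way round for none and too close to call for 8; the count takes in this pair too. Turning to a further pair of the class, carry the gap over from electronic energy to free energy unchanged and allow 0.6 kcal/mol, which covers eight cases of ten; a barrier by itself moves by 1.5 kcal/mol in the median, at least twice as far as a gap (0.3 kcal/mol); the 0.6 kcal/mol comes from the spread of the gaps' moves and says nothing of the error of the harmonic treatment. The gap of this pair moves by 0.0 kcal/mol, which lies within the 0.6 kcal/mol that covers eight cases of ten; the order of the two holds, with the 4-nitrophenyl member the lower in electronic energy as in free energy.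

How often such an estimate holds was counted on some computed cases of the class; for further cases it may hold less often.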